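`O=CC[C@@H]1[NH:9][CH2:2]1`

With N9-H2 to be made and C2-H2 to be broken in `O=CC[C@@H]1[NH:9][CH2:2]1>>O=CC[C@@H]1[NH2+:9][CH-:2]1`, how far apart do two kinds of calculation place the barrier of this step, where does it stand among its class, and what allowance does a next step of the class need?

A class here gathers steps in which the same bonds change; in this step a hydrogen-nitrogen bond forms and a carbon-hydrogen bond breaks; its fellow members are steps that start from one molecule, from two public data sets, recomputed here. In the steps of one class the same bonds change and the same ones share an atom; the members have at most 9 non-hydrogen atoms.

The reactant is an aziridine, a three-membered ring of one nitrogen and two carbons. N9 is its nitrogen, a secondary amine nitrogen with no formal charge, carrying one hydrogen beside its bonds to the two ring carbons. C2 is the methylene carbon of the ring, and H2 is one of its two hydrogens. The other ring carbon is a stereocentre; it bears one hydrogen and a side chain of two carbons, a methylene group joined to an aldehyde group. N9 and C2 are directly bonded to each other, and H2 passes from C2 to its neighbour N9: C2-H2 breaks and N9-H2 forms in the same step. In the product, N9 bears two hydrogens and a formal positive charge, and C2 bears one hydrogen and a formal negative charge.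

Electronic energies in the gas phase, barriers from the minimum at the reactant end of the path; both levels on geometries from B3LYP-D3(BJ)/def2-SVP.

This step's barrier is 68.6 kcal/mol at M06-2X/def2-TZVP and 66.2 kcal/mol at ωB97M-V/def2-TZVP: it moves by -2.4 kcal/mol. Among the 223 steps of its class computed alike the median move is -1.2 kcal/mol; between -2.5 kcal/mol and 0.0 kcal/mol lie eight of ten: this step lies inside that span. The class's median move, -1.2 kcal/mol, is smaller than the allowance, so it is the allowance that counts; for a next step computed alike expect the barrier at ωB97M-V/def2-TZVP within 1.3 kcal/mol of its barrier at M06-2X/def2-TZVP plus the class's median: of the steps counted, eight of ten or more bear that out. This step itself: 68.6 kcal/mol at M06-2X/def2-TZVP against 66.2 kcal/mol at ωB97M-V/def2-TZVP, 2.4 kcal/mol apart; with the median added 67.4 kcal/mol, 1.2 kcal/mol apart: within the allowance. The 223 steps counted include this step.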